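`C=C/[CH:7]=[N+:2](/C)[O-:4].CO/[CH:8]=[CH:1]/C>>C=C[C@H:7]1[N:2](C)[O:4][C@@H:8](OC)[C@@H:1]1C`

`C=C/[CH:7]=[N+:2](/C)[O-:4].C/[CH:1]=[CH:8]/CO>>C=C[C@H:7]1[N:2](C)[O:4][C@@H:8](CO)[C@@H:1]1C`

One class holds both reactions shown: taken from left to right as drawn, either one is a 1,3-dipolar cycloaddition of a nitrone to an alkene.

One change separates the two structures: the group on C8 is methoxy in the methoxy member and hydroxymethyl in the hydroxymethyl member. Left-hand side, both members: two molecules. They share one nitrone, with C7 double-bonded to N2, a vinyl group on C7, and on N2 a methyl group, a positive charge and O4, which carries a negative charge. The alkene partner has its double bond between C1 and C8, with a methyl group on C1. Right-hand side, both members: one neutral molecule, a five-membered ring of C7, N2, O4, C8 and C1. Two new bonds to note: C7-C1 forms, and O4-C8 forms. C7-N2 drops to a single bond, C1-C8 drops to a single bond, and the charges on N2 and O4 are gone. Now the position of the changed group: it sits right on C8, an atom whose bonds change. In the methoxy member an oxygen is bound directly to C8; in the hydroxymethyl member a methylene carbon is bound to C8, and the hydroxyl oxygen sits one atom out. That holds on both sides: C8 is an alkene carbon on the left, and on the right a ring carbon bound to O4.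

Only the medium changes; the reaction energies stay electronic and at B3LYP-D3(BJ)/def2-SVP; a reaction energy is, for both members, the difference between the separate, relaxed molecules of the two sides, left-hand side subtracted from right-hand side; the structures of reactants and products were optimised once, in the gas phase, and both media use them; reaction energies are ranked with their signs, the more negative being the lower, and not ranked at 1.0 kcal/mol or less apart.

In the gas phase the reaction energy of the methoxy member is -28.4 kcal/mol and that of the hydroxymethyl member -30.2 kcal/mol; the two differ by 1.8 kcal/mol, with the hydroxymethyl member the lower.

In a conductor-like polarizable continuum model of toluene, -26.2 kcal/mol is computed as the reaction energy of the methoxy member, -27.1 kcal/mol as that of the hydroxymethyl member, 0.9 kcal/mol from each other: no lower member is named.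

On paper, the hydroxymethyl member's reaction forwards and the methoxy member's backwards add up to an exchange, whose energy is the hydroxymethyl member's reaction energy less the methoxy member's.

The shifts from the gas phase to the conductor-like model of toluene are +2.2 kcal/mol (the methoxy member) and +3.1 kcal/mol (the hydroxymethyl member); the difference reads -1.8 kcal/mol in the gas phase and -0.9 kcal/mol in the conductor-like model of toluene and so changes by 0.9 kcal/mol.

From 654 reactions of this class 542 pairs were formed and counted: the median sizes are 2.2 kcal/mol for the shift of a reaction energy and 0.4 kcal/mol for the change of a difference; in eight pairs out of ten the change stays at 0.8 kcal/mol or less; a lower member can be named in the gas phase in 389 pairs: in the conductor-like model of toluene the same member is lower in 359, the other in none, and the call is too close in 30; this pair was itself counted for the class.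

Looking ahead to the next pair of this class, the difference in the gas phase serves as the estimate in the conductor-like model of toluene, to within 0.8 kcal/mol eight times out of ten; in 359 of the 389 ranked pairs the lower member stays the same; for a single reaction energy the median shift is 2.2 kcal/mol: at least twice a difference's 0.4 kcal/mol; the counts compare one setting with the other and give no verdict on the continuum model.

In this pair the difference changes by 0.9 kcal/mol, outside the rule's 0.8 kcal/mol; the ranking that can be given in the gas phase, with the hydroxymethyl member lower, is too close to call in the conductor-like model of toluene.

How often such an estimate holds was counted on some computed cases of the class; for further cases it may hold less often.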